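Start with the bonds you have to make and break, and keep the reaction as drawn in front of you: `CO[CH2:1][C:3]1([N+:2](=[O:6])[O-:7])CCCCC1>>CO[CH:1]=[C:3]1CCCCC1.[N:2](=[O:6])[OH:7]`. H1-O7 forms, H1-C1 breaks and C3-N2 breaks. What do the labels tell you? C3 is a carbon of the six-membered ring, and it carries the nitro group through N2. C1 is its neighbour outside the ring, bearing the methoxy group and H1. O7 is the nitro oxygen with the formal negative charge, and it is the atom that picks up H1. C1-C3 rises to a double bond, and the ring keeps its six carbons. As drawn, from left to right, this step is a five-centre loss of nitrous acid from a nitroalkane.

So what is open? How high is the saddle point between these two ends? And when somebody quotes you "the barrier" of this step, which number do they mean? Does it stay one number as you change the kind of energy?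

Let us fix the convention: the level is ωB97M-V/def2-TZVP//B3LYP-D3(BJ)/def2-SVP in the gas phase, the energies are given in electronic energy and a barrier is counted from the minimum at the reactant end of the path, unless something else is named. On that footing the calculation gives a barrier that comes to 47.3 kcal/mol above the minimum at the reactant end of the path, in electronic energy at ωB97M-V/def2-TZVP//B3LYP-D3(BJ)/def2-SVP in the gas phase.

Now take one kind of energy at a time. What happens once the vibrations carry their zero-point energy? You get a barrier that comes to 42.1 kcal/mol above the minimum at the reactant end of the path, in electronic energy with zero-point energy at ωB97M-V/def2-TZVP//B3LYP-D3(BJ)/def2-SVP in the gas phase. Move on to enthalpy and you have a barrier that comes to 42.4 kcal/mol above the minimum at the reactant end of the path, in enthalpy at ωB97M-V/def2-TZVP//B3LYP-D3(BJ)/def2-SVP in the gas phase. Free energy is the next kind, and here you meet a barrier that comes to 41.7 kcal/mol above the minimum at the reactant end of the path, in free energy (harmonic, 1 atm) at ωB97M-V/def2-TZVP//B3LYP-D3(BJ)/def2-SVP in the gas phase.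

What about the soft vibrations? The treatment of low modes after Grimme gives each vibration an entropy between that of a harmonic oscillator and that of a free rotor, closer to the rotor the softer the vibration, while zero-point energy and enthalpy stay harmonic. With that treatment you arrive at a barrier that comes to 41.6 kcal/mol above the minimum at the reactant end of the path, in free energy (low modes after Grimme, 1 atm) at ωB97M-V/def2-TZVP//B3LYP-D3(BJ)/def2-SVP in the gas phase.

And the standard state? The harmonic treatment now gives a barrier that comes to 41.7 kcal/mol above the minimum at the reactant end of the path, in free energy (harmonic, 1 M) at ωB97M-V/def2-TZVP//B3LYP-D3(BJ)/def2-SVP in the gas phase. The low modes after Grimme give a barrier that comes to 41.6 kcal/mol above the minimum at the reactant end of the path, in free energy (low modes after Grimme, 1 M) at ωB97M-V/def2-TZVP//B3LYP-D3(BJ)/def2-SVP in the gas phase.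

Where does the step lead? The step has a 13.0 kcal/mol reaction energy between the minima at the two ends of the path, in electronic energy at ωB97M-V/def2-TZVP//B3LYP-D3(BJ)/def2-SVP in the gas phase. The path shows a 14.8 kcal/mol reaction energy between the minima at the two ends of the path, in electronic energy at B3LYP-D3(BJ)/def2-SVP in the gas phase.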